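`CC(=O)[N-:4]/[N+:7](C)=[N:3]/C.C1COC([C:9]#[CH:2])O1`

Take nothing on trust, and start from what the drawing itself shows. In one partner, N4 carries the formal negative charge and an acetyl group. N7, the middle nitrogen of the chain, carries the formal positive charge and a methyl group. N3 carries a methyl group too and is joined to N7 by a double bond. In the other partner, C2 and C9 are the two carbons of a triple bond: C2 is the end carbon and bears a hydrogen, and C9 bears a ring carbon bonded to two oxygens. That ring has five members.

The whole reaction as drawn is `CC(=O)[N-:4]/[N+:7](C)=[N:3]/C.C1COC([C:9]#[CH:2])O1>>CC(=O)[N:4]1[N:7](C)[N:3](C)[CH:2]=[C:9]1C1OCCO1`. As drawn, from left to right, this step is a 1,3-dipolar cycloaddition of an azimine to an alkyne.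

The drawing settles which atoms pair up: N3-C2 forms and N4-C9 forms, so a new ring closes through N4, N7, N3, C2 and C9. The acetyl-bearing N4 ends up bonded to C9, the carbon with the oxygen ring, and the methyl-bearing N3 to C2, the carbon with the hydrogen. N3-N7 drops to a single bond. C2-C9, a triple bond on the left, is a double bond on the right. Both formal charges are gone on the right. Energies and distances lie beyond the drawing, so the calculation must speak.

Its terms come next: energies are given in electronic energy at B3LYP-D3(BJ)/def2-SVP in the gas phase, unless something else is named, and a barrier is counted from the complex of the two partners. For the bonds, charges are IAO charges and bond orders are Wiberg bond orders in the IAO basis.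

How far apart do N3 and C2 stand, and N4 and C9, at a point on the way to the transition state? 25% into the stretch of the path in which the bonds change, the electronic energy at B3LYP-D3(BJ)/def2-SVP in the gas phase stands at 13.5 kcal/mol above the complex of the two partners; N3-C2 is 2.30 Å long (bond order 0.17), N4-C9 is 2.43 Å long (0.13).

How high is the barrier on the way to joining these atoms? The calculation gives a barrier in electronic energy above the complex of the two partners at B3LYP-D3(BJ)/def2-SVP in the gas phase that comes to 16.3 kcal/mol. Beside it stands a barrier in electronic energy above the complex of the two partners at ωB97M-V/def2-TZVP//B3LYP-D3(BJ)/def2-SVP in the gas phase that comes to 20.6 kcal/mol.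

Where on the path does the transition state lie, then? The transition state lies at 43% of the stretch of the path in which the bonds change, and judged by how far the bond changes have come, the transition state is early. The path has a single stage.

On the other side of the transition state, what lengths do N3-C2 and N4-C9 have? 98% into the stretch of the path in which the bonds change, the electronic energy at B3LYP-D3(BJ)/def2-SVP in the gas phase stands at 30.9 kcal/mol below the complex of the two partners; N3-C2 is 1.41 Å long (bond order 1.11), N4-C9 is 1.60 Å long (0.92).

Careful, though: at 98% of that stretch the path is not yet at its end: the energy there lies 19.1 kcal/mol above the minimum at the product end of the path. The step has a -50.0 kcal/mol reaction energy in electronic energy between the minima at the two ends of the path at B3LYP-D3(BJ)/def2-SVP in the gas phase.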